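The structures of `C=C/[CH:8]=[N+:1](/C)[O-:9].CC[C:7](C(F)(F)F)=[O:5]>>C=C[C@H:8]1[N:1](C)[O:9][C@@:7](CC)(C(F)(F)F)[O:5]1` set a vinyl group on C8, the carbon of the nitrone, and a methyl group on N1, which also bears O9; the formal charges stand on N1, positive, and on O9, negative. N1 sits between C8 and O9, so these three atoms form the reacting unit of the nitrone. In the partner, C7 carries an ethyl group and a trifluoromethyl group beside the carbonyl oxygen O5, and C7 and O5 form its reacting unit. As drawn, from left to right, this step is a 1,3-dipolar cycloaddition of a nitrone to a carbonyl group. The drawn product holds a five-membered ring of C8, N1, O9, C7 and O5. Two bonds form, C8-O5 and O9-C7. C8-N1 drops to a single bond, and so does O5-C7. In the ring of the product, C8 is bonded to N1 and O5 and keeps its vinyl group, while C7 keeps its ethyl and trifluoromethyl groups and bears the two ring oxygens O5 and O9.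

The path treated here is the endo one: at the transition state the ethyl group on C7 points to the side of N1, the dipole's middle atom, and the reacting atoms form a ring of five atoms. The path runs in one stage. By bond order is meant the Wiberg bond order in the IAO basis, by charge the IAO charge. Energies are given in electronic energy at B3LYP-D3(BJ)/def2-SVP in the gas phase, unless something else is named, and a barrier is counted from the complex of the two partners.

The atoms to look at are C8 and O5, and O9 and C7. In the calculation, at 1% of the stretch of the path in which the bonds change the electronic energy at B3LYP-D3(BJ)/def2-SVP in the gas phase is 3.4 kcal/mol above the complex of the two partners, with C8-O5 at 2.73 Å (bond order 0.03), O9-C7 at 2.32 Å (0.11).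

Where does the transition state lie? The transition state comes at 67% of the stretch of the path in which the bonds change. Which distances and bond orders do C8-O5 and O9-C7 show there? At 67% of the stretch of the path in which the bonds change the electronic energy at B3LYP-D3(BJ)/def2-SVP in the gas phase is 16.6 kcal/mol above the complex of the two partners, with C8-O5 at 2.02 Å (bond order 0.33), O9-C7 at 1.70 Å (0.60). How far have the bond changes come at that point? Judged by how far the bond changes have come at the transition state, 50% on average (under 40% early, over 60% late), the transition state is central; the per cent of the stretch says where it lies on the way, which is another measure. How high is the barrier? The calculation gives a barrier in electronic energy above the complex of the two partners at B3LYP-D3(BJ)/def2-SVP in the gas phase that comes to 16.6 kcal/mol. Beside it stands a barrier in electronic energy above the complex of the two partners at ωB97M-V/def2-TZVP//B3LYP-D3(BJ)/def2-SVP in the gas phase that comes to 14.4 kcal/mol.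

Turning again to C8-O5 and O9-C7, at 75% of the stretch of the path in which the bonds change the electronic energy at B3LYP-D3(BJ)/def2-SVP in the gas phase is 15.6 kcal/mol above the complex of the two partners, with C8-O5 at 1.91 Å (bond order 0.46), O9-C7 at 1.62 Å (0.70). At 75% of that stretch the path is not yet at its end: the energy there lies 16.1 kcal/mol above the minimum at the product end of the path. The whole step carries a reaction energy in electronic energy between the minima at the two ends of the path at B3LYP-D3(BJ)/def2-SVP in the gas phase that comes to -0.5 kcal/mol. This step's reaction energy is better taken from ωB97M-V/def2-TZVP, which on the same geometries gives -8.8 kcal/mol.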